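The step under discussion is `c1cc[c:7]([nH:9]c1)=[O:11].CC(C)(C)O[C@@:4](Oc1ccccc1)([N@@H+:1]1[C@@H](CCc2ccccc2)CCC[C@H]1c1ccccc1)[O-:5]>>c1cc(ccc1)[C@@H]1CCC[C@@H]([N:1]1[C@:4]([OH:5])(Oc1ccccc1)OC(C)(C)C)CCc1ccccc1.c1ccc[n:9][c:7]1[OH:11]`. The forecaster pictured the pyridone as a two-ended shuttle acting in one concerted event. The change drawn is a proton relay by way of 2-pyridone that turns a zwitterionic tetrahedral adduct into the neutral one. In the substrate, C4 carries a tert-butoxy group, a phenoxy group, O5 with a formal negative charge and N1 with a formal positive charge, and H1 sits on N1. In the pyridone, H9 sits on the ring nitrogen N9, and O11 is double-bonded to C7. Between the two sides, the O5-H9 and H1-O11 bonds form while N1-H1 and N9-H9 break. In the products, O5 bears the former H9, N1 is a neutral amine nitrogen, and the pyridone has become the hydroxypyridine with the former H1 on O11.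

The forecaster reasoned that the gas phase would support the separated charges poorly. It judged the alkoxide at O5 very basic and the ammonium at N1 strongly acidic. The forecaster concluded that neutralising the charges should make the step strongly downhill even with the tautomer change to pay for. The forecaster assumed that the barrier would come mainly from compressing the heavy-atom framework and moving the protons. It expected zero-point and thermal corrections to lower the barrier further, since the stretching modes of the transferring protons should be lost at the transition state. The forecaster inferred that an exothermic step should have an early transition state. H1 should stand closer to N1 than to O11 there, and both distances should be stretched relative to normal bonds.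

The neural network potential OrbMol v2 yielded both energies and geometries. For all energies that come next, values are gas-phase free energy (Grimme's treatment of low modes, at 298 K and 1 atm), measured from the starting minimum, if nothing else is said; at the reactant end the molecules lie together as a single complex. For this step the computation finds a 6.4 kcal/mol barrier. The blind guess of 3.0 kcal/mol for the barrier came out 3.4 kcal/mol too low. The reaction as a whole carries a 5.2 kcal/mol reaction energy, between the two end minima, with the products together as one complex. At this level the step is uphill between those minima, so the guess that it would be strongly downhill did not hold. The path started from one starting conformer.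

Now the geometry. At the pyridone nitrogen, the reactant shows N9-H9 of length 1.04 Å at the path's reactant end, and the saddle point shows N9-H9 at 1.59 Å at the saddle point. On O5, the saddle point has O5-H9 at 1.03 Å in the transition state, and the product has an O5-H9 distance of 1.00 Å at the path's product end. Throughout, Wiberg bond orders are those of GFN2-xTB. The two bonds to H9 have a bond order of 0.16 for N9-H9 in the transition state and a bond order of 0.70 for O5-H9. The heavy-atom bonds beside them show a bond order of 1.06 for C4-O5 and a bond order of 1.29 for O11-C7. Around H1, the saddle point has a bond order of 0.48 for N1-H1 and a bond order of 0.39 for H1-O11.

The lengths around H1 remain. The ammonium nitrogen in the reactant has an N1-H1 distance of 1.04 Å at the reactant end of the path, and the saddle point has N1-H1 at 1.25 Å at the transition state. The guess of 1.21 Å for N1-H1 was 0.04 Å too short. On the receiving oxygen, the product has an H1-O11 separation of 1.00 Å at the product end, and the saddle point has an H1-O11 separation of 1.26 Å at the transition state. The guess of 1.30 Å for H1-O11 was 0.04 Å too long. The potential mimics ωB97M-V with def2-TZVPD. A correction fitted to DFT on related steps lowered the energy of the saddle point by three tenths of a kcal/mol.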